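`C/[N:8]=[N+:9](\C)[N-:1]C(=O)C(F)(F)F.C1CC1[C:7]#[CH:5]>>C[N:8]1[N:9](C)[N:1](C(=O)C(F)(F)F)[CH:5]=[C:7]1C1CC1`

`CC(=O)[N-:1]/[N+:9](C)=[N:8]/C.C1CC1[C:7]#[CH:5]>>CC(=O)[N:1]1[N:9](C)[N:8](C)[C:7](C2CC2)=[CH:5]1`

One class holds both reactions shown: taken from left to right as drawn, either one is a 1,3-dipolar cycloaddition of an azimine to an alkyne.

The same alkyne stands on the left-hand side of the trifluoroacetyl member and of the acetyl member, with a cyclopropyl ring on C7 and a hydrogen on C5. Its partner in each is an open chain of three nitrogens. N8 carries a methyl group and a double bond to N9, N9 carries a methyl group and the formal plus charge, and N1 carries the formal minus charge and an acyl group.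

On the right-hand side of each stands a single molecule with a five-membered ring of N1, N9, N8, C7 and C5. That ring has two new bonds: N8-C7 forms and N1-C5 forms. N8-N9 drops to a single bond, and C7-C5 drops from a triple to a double bond. The formal charges on N9 and N1 are gone, and no connection between two atoms is lost.

The one change from member to member is the acyl group on N1: a trifluoroacetyl group in the trifluoroacetyl member, an acetyl group in the acetyl member. This group sits directly on an atom whose bonds change, on both sides of each reaction. On the left its nitrogen is the charged end of the chain, and on the right that nitrogen is the ring atom bonded to C5. The carbonyl carbon is the atom joined to N1. The three fluorines of the one member and the three hydrogens of the other stand further off, on the next carbon out.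

Which member has the lower, that is the more negative, reaction energy is said only for differences above 1.0 kcal/mol; a reaction energy is, for both members, the difference between the separate, relaxed molecules of the two sides, left-hand side subtracted from right-hand side; at neither level is a structure relaxed again: reactants and products stand as optimised at B3LYP-D3(BJ)/def2-SVP; what is compared throughout is the electronic reaction energy in the gas phase.

Taken at B3LYP/def2-SVP, the reaction energy is -57.1 kcal/mol in the trifluoroacetyl member's case and -58.7 kcal/mol in the acetyl member's; the difference comes to 1.6 kcal/mol, and the lower value belongs to the acetyl member.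

At B3LYP-D3(BJ)/def2-SVP the reaction energy of the trifluoroacetyl member is -65.9 kcal/mol and that of the acetyl member -67.2 kcal/mol; the acetyl member's reaction energy is the lower of the two, by 1.3 kcal/mol.

Run the acetyl member's reaction forwards and the trifluoroacetyl member's backwards, on paper: the energy of that exchange is the acetyl member's reaction energy less the trifluoroacetyl member's.

The shifts from B3LYP/def2-SVP to B3LYP-D3(BJ)/def2-SVP are -8.8 kcal/mol (the trifluoroacetyl member) and -8.5 kcal/mol (the acetyl member); the difference between the two changes by 0.3 kcal/mol, from -1.6 kcal/mol to -1.3 kcal/mol.

The count for this class covers 590 pairs built from 390 reactions: a pair's difference changes by a median of 0.5 kcal/mol, against 8.0 kcal/mol for a reaction energy alone, both as sizes; in eight pairs out of ten the change is 0.9 kcal/mol or less; for the 477 pairs that can be ranked at B3LYP/def2-SVP, the ranking at B3LYP-D3(BJ)/def2-SVP is the same in 439, reversed in none and too close to call in 38; the pairs counted for the class include this pair.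

For a pair of the class that was not counted, estimate the difference at B3LYP-D3(BJ)/def2-SVP by the one at B3LYP/def2-SVP; eight times out of ten the two lie within 0.9 kcal/mol; the lower member stays the lower in 439 of 477 pairs that can be ranked; for a single reaction energy the median shift is 8.0 kcal/mol: at least twice a difference's 0.5 kcal/mol; agreement between the two settings is counted; the accuracy of either level is a separate matter.

Held against that rule, this pair's difference changes by 0.3 kcal/mol, within the rule's 0.9 kcal/mol; at B3LYP/def2-SVP as at B3LYP-D3(BJ)/def2-SVP, the lower reaction energy belongs to the acetyl member.

How often such an estimate holds was counted on some computed cases of the class; for further cases it may hold less often.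

With the geometries unchanged, a better level, ωB97M-V/def2-TZVP, gives reaction energies of -63.5 kcal/mol for the trifluoroacetyl member and -65.8 kcal/mol for the acetyl member.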